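A: Take the bonds that form and break first. What does the step look like?

B: Here it is.

`[Rh+2:1]<-1<-2<-3<-4(<-[c-]5([c]4(C)[c]1([c]2([c]53C)C)C)C)(<-[n:3]1c(-c2cc(cc[cH:4]2)NC(=O)Nc2ccc(Cl)cc2)cccc1OC)[O:6]C(C)=[O:5]>>[Rh+2:1]<-1<-2<-3<-4<-5(<-[O:6]=C(C)[OH:5])([c:4]6ccc(cc6-c6[n:3]5c(ccc6)OC)NC(Nc5ccc(cc5)Cl)=O)<-[c-]5([c]1(C)[c]4([c]3(C)[c]52C)C)C`

As drawn, Rh1-C4 and H4-O5 form, and C4-H4 breaks.

A: What kind of step is that?

B: What happens here is a metalation of an aromatic carbon by rhodium, with the proton passed to a bound carboxylate.

A: And how was it computed?

B: Behind the energies and geometries stands a neural network potential, OrbMol v2.

A: How do I read the metal in the drawing?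

B: An arrow marks a ligand atom that lends electrons to the metal, and neighbouring carbons with arrows are held side-on as one unit. The ligands on Rh1 at the start include pentamethylcyclopentadienyl and acetate. The acetate sits on Rh1 through O6, and the pyridine sits there through N3, with a methoxy group beside N3. The aryl ring on that pyridine carries a urea group para to C4, and the urea ends in a chlorophenyl ring. At the start C4 touches Rh1, a contact that is not drawn. The complex holds one positive charge, and the counterion was left out.

A: Tell me the forecast first, before any figures.

B: The forecaster saw the structures, the kind of step and a remark on the starting form, and no number, and it judged that much of the cost of opening the acetate and turning the aryl ring had already been paid, leaving a short, concerted proton shift helped by the metal. It took the cationic metal as strongly electrophilic, tempered by the electron-rich methylated ring. It reasoned that the urea nitrogen para to C4 fed electron density to that carbon and aided attack on the metal, while the chloroaryl end sat too remote to matter. It weighed the methoxy group beside N3, which pressed on the methyl groups and twisted the chelate, against the weaker hold of the pyridine at the start, and it settled on a modest barrier. For the energy of the step, it set the strong metal-aryl bond and the new chelate against the loss of the anionic acetate donor, with acetic acid kept on the metal through O6, and it foresaw a slightly exothermic step. It pictured the saddle point as fairly central but somewhat early in metal-carbon terms, with the bond from Rh1 to C4 nearly formed and the bond from C4 to H4 well stretched.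

A: What did the calculation find for the bonds in play?

B: Rh1-C4 is 2.55 Å at the start, 2.19 Å at the transition state and 2.04 Å at the end. On Rh1-C4 in the transition state the forecaster gave 2.18 Å, which is 0.01 Å too short. C4-H4 moves from 1.09 Å at the start to 1.34 Å at the transition state. The guess of 1.33 Å for C4-H4 at the saddle point lay 0.01 Å too short. At the saddle point H4-O5 is 1.30 Å, at the end 0.99 Å. At the transition state the angle C4-H4-O5 comes to 169°.

A: And around the metal?

B: Rh1-O6 moves from 2.06 Å at the start to 2.11 Å in the transition state and to 2.18 Å at the end. The angle O6-Rh1-C4 measures 100° in the transition structure. The angle N3-Rh1-C4 goes from 77° at the saddle point to 78° at the end.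

A: How were the energies obtained?

B: OrbMol v2 approximates ωB97M-V/def2-TZVPD; a small network taught at that level on like steps corrected the electronic energies.

A: And what sets the zero?

B: The measure is gas-phase electronic energy, from the first minimum. The calculation yields a barrier that comes to 9.7 kcal/mol. The barrier belongs to a single starting conformer. The barrier is counted from the form with one free carboxylate arm, not from the chelate. The step ends 3.3 kcal/mol below its start. The end faces a barrier that comes to 13.0 kcal/mol for the way back.

A: Is anything missing from those energies?

B: Zero-point energy is not part of the electronic energies, while a hydrogen moves in this step.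

A: How did the forecast fare on the energies?

B: On the barrier the forecaster named 9.0 kcal/mol, which is 0.7 kcal/mol too low. The guess of -3.0 kcal/mol for the end minus the start ended up 0.3 kcal/mol too high.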